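`[BH3-:7][NH3+:5].N#Cc1ccc([C:9](C2CC2)=[O:1])cc1`

Note to self: one saddle point, and a whole row of numbers that all get called its barrier. Structures come first. C9 is the carbonyl carbon, double-bonded to O1, and it carries a cyclopropyl ring and a benzene ring with a cyano group in the para position. In the other molecule B7 and N5 are joined; H7 is on B7, H5 is on N5, and the drawing puts a formal minus charge on B7 and a formal plus charge on N5. The reaction as drawn: `[BH3-:7][NH3+:5].N#Cc1ccc([C:9](C2CC2)=[O:1])cc1>>[BH2:7][NH2:5].N#Cc1ccc([C@@H:9](C2CC2)[OH:1])cc1`. The step drawn here, read from left to right, is a transfer of two hydrogens from an amine borane to a carbonyl group. Reading the labels: B7-H7 breaks and H7-C9 forms, H5-N5 breaks and H5-O1 forms, and C9-O1 drops to a single bond.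

How high does this saddle point stand? What becomes of that number when the kind of energy changes, and what becomes of it when the count starts from another zero?

The convention for these notes: unless something else is named, an energy here is an electronic energy at ωB97M-V/def2-TZVP on geometries from B3LYP-D3(BJ)/def2-SVP in the gas phase, and a barrier is counted from the separated molecules. Start from the bare number: the step has a barrier in electronic energy above the separated molecules at ωB97M-V/def2-TZVP//B3LYP-D3(BJ)/def2-SVP in the gas phase that comes to 7.3 kcal/mol. With zero-point energy included, the step has a barrier in electronic energy with zero-point energy above the separated molecules at ωB97M-V/def2-TZVP//B3LYP-D3(BJ)/def2-SVP in the gas phase that comes to 6.1 kcal/mol. The enthalpy version is a barrier in enthalpy above the separated molecules at ωB97M-V/def2-TZVP//B3LYP-D3(BJ)/def2-SVP in the gas phase that comes to 5.1 kcal/mol. The harmonic free energy comes next, with a barrier in free energy (harmonic, 1 atm) above the separated molecules at ωB97M-V/def2-TZVP//B3LYP-D3(BJ)/def2-SVP in the gas phase that comes to 17.8 kcal/mol.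

The treatment of low modes after Grimme places each vibration's entropy between that of a harmonic oscillator and that of a free rotor, the softer the vibration the closer to the rotor, while zero-point energy and enthalpy stay harmonic. Under that treatment the saddle point carries a barrier in free energy (low modes after Grimme, 1 atm) above the separated molecules at ωB97M-V/def2-TZVP//B3LYP-D3(BJ)/def2-SVP in the gas phase that comes to 18.1 kcal/mol. Then the standard state: the harmonic treatment gives a barrier in free energy (harmonic, 1 M) above the separated molecules at ωB97M-V/def2-TZVP//B3LYP-D3(BJ)/def2-SVP in the gas phase that comes to 15.9 kcal/mol. The low-mode treatment on that same standard state gives a barrier in free energy (low modes after Grimme, 1 M) above the separated molecules at ωB97M-V/def2-TZVP//B3LYP-D3(BJ)/def2-SVP in the gas phase that comes to 16.2 kcal/mol.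

All of that counts from the separated molecules. The two partners also form a complex, and the count can start there. From that complex, the step has a barrier in electronic energy above the complex of the two partners at ωB97M-V/def2-TZVP//B3LYP-D3(BJ)/def2-SVP in the gas phase that comes to 17.2 kcal/mol. The harmonic free-energy counterpart is a barrier in free energy (harmonic, 1 M) above the complex of the two partners at ωB97M-V/def2-TZVP//B3LYP-D3(BJ)/def2-SVP in the gas phase that comes to 16.7 kcal/mol. The low-mode counterpart is a barrier in free energy (low modes after Grimme, 1 M) above the complex of the two partners at ωB97M-V/def2-TZVP//B3LYP-D3(BJ)/def2-SVP in the gas phase that comes to 16.2 kcal/mol.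

How far apart do the two zeros lie? Counted from the complex of the two partners the barrier in electronic energy at B3LYP-D3(BJ)/def2-SVP in the gas phase is 11.7 kcal/mol higher than counted from the separated molecules. One caution: in a basis of this size each partner borrows the other's basis functions once the two are close, which lowers the complex and the transition state by a few kcal/mol against the separated molecules (basis-set superposition).

And where does the step lead? The calculation finds a reaction energy of -10.6 kcal/mol in electronic energy between the minima at the two ends of the path at B3LYP-D3(BJ)/def2-SVP in the gas phase. The step ends with a reaction energy of -13.0 kcal/mol in electronic energy between the minima at the two ends of the path at ωB97M-V/def2-TZVP//B3LYP-D3(BJ)/def2-SVP in the gas phase.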